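In `FC(F)(F)[C:1]1=[C:5](Cc2ccccc2)[C:4](=[O:6])[C:2](=[O:10])[O:8]1>>[O+:10]#[C-:2].FC(F)(F)[C:1](=[O:8])[C:5](Cc1ccccc1)=[C:4]=[O:6]`, two bonds have to break, O8-C2 and C2-C4, and no new link between atoms has to form. As drawn, from left to right, this step is a loss of carbon monoxide from a furan-2,3-dione to an alpha-oxoketene. The reactant `[O:10]=[C:2]1[O:8][C:1](C(F)(F)F)=[C:5](Cc2ccccc2)[C:4]1=[O:6]` is a five-membered ring that runs from C1 through C5, C4, C2 and O8 back to C1, and O8 is its one oxygen atom. C1 carries a trifluoromethyl group and is joined to C5 by the carbon-carbon double bond of the ring. C5 carries a benzyl group, a methylene carbon linked to a phenyl ring. C4 and C2 are neighbouring carbonyl carbons, C4 bearing O6 and C2 bearing O10. Both bonds that break belong to C2. C2 leaves with O10 as `[C-:2]#[O+:10]`, where C2-O10 is drawn as a triple bond, with a formal negative charge on C2 and a formal positive charge on O10. The remaining atoms make up the open chain `[O:6]=[C:4]=[C:5](Cc1ccccc1)[C:1](=[O:8])C(F)(F)F`. In this chain O8-C1 rises to a double bond, and C1 is a ketone carbon bonded to the trifluoromethyl group and to C5. C5-C1 drops to a single bond. C4-C5 rises to a double bond, and C4 carries two double bonds in the product, one to C5 and one to O6. Every barrier here is an electronic energy at B3LYP-D3(BJ)/def2-SVP; barriers are heights above the reactant at its lowest located minimum; the structures are the gas-phase ones throughout, and a solvent model is laid on them in single-point calculations. For this step the calculation gives a barrier of 30.1 kcal/mol in the gas phase and of 30.9 kcal/mol in a conductor-like polarizable continuum model of toluene: the change of medium shifts the barrier by +0.8 kcal/mol. With 368 steps of this class counted, the shift of the barrier has +1.7 kcal/mol as its median and +0.9 kcal/mol to +2.0 kcal/mol as the span of eight in ten; this step, itself counted, lies below that span. For a further step that belongs to this class, the estimate of the barrier in the conductor-like model of toluene is the value in the gas phase plus 1.7 kcal/mol, the margin being 0.8 kcal/mol (so far does the span reach from its median); the margin takes up the spread of the shift: how near a continuum model comes to a real solvent is another matter. Carried out on this step, the rule gives 30.1 kcal/mol plus 1.7 kcal/mol, that is 31.8 kcal/mol, and the calculation in the conductor-like model of toluene has 30.9 kcal/mol, a distance of 0.9 kcal/mol, outside the margin; with nothing added the gap would be 0.8 kcal/mol: on this step the rule does worse than leaving the barrier as it is.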